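Take the structures as drawn: `Nc1ncc([S@@+]([O-])c2c[n:7]c3ccccc3n2)s1.[CH3:4][Br:5]>>Nc1ncc([S@@+]([O-])c2c[n+:7]([CH3:4])c3ccccc3n2)s1.[Br-:5]`. N7 belongs to a six-membered ring with two nitrogens, and that ring is fused to a benzene ring. One neighbour of N7 is a fusion carbon. The other is a ring carbon bearing hydrogen, and next to that carbon stands the ring carbon that carries the sulfur. This sulfur bears a formal positive charge and its oxygen a formal negative one. The sulfur also links to a five-membered ring containing sulfur and nitrogen, which bears the amino group. C4 carries three hydrogens and Br5. Two bonds change: N7-C4 forms and C4-Br5 breaks. In the products N7 bears a formal positive charge and Br5 is a bromide ion.

The step is a displacement of halide from an alkyl halide by a pyridine-type nitrogen.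

What has to be known? How high is the barrier of this step, in which kind of energy, and counted from which zero? A number needs its terms, and barriers count from the separated molecules, in gas-phase electronic energy, where nothing else is named. The origin of the coordinates and energies is the neural network potential OrbMol v2. On those terms the calculation shows a 32.6 kcal/mol barrier, in electronic energy, above the separate molecules. The path was followed from one starting conformer.

What happens to this figure when the kind of energy changes? Free energy (low modes after Grimme, 1 atm and 298 K) instead of electronic energy raises the barrier from the isolated molecules by 12.3 kcal/mol. The treatment of low modes after Grimme places each vibration's entropy between that of a harmonic oscillator and that of a free rotor, the softer the vibration the closer to the rotor, while zero-point energy and enthalpy stay harmonic. The saddle point then stands at a 44.9 kcal/mol barrier, in free energy, above the separate molecules.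

Which other zero is there? The two partners, taken as one bound pair, give a second one. Counting from the partners' complex instead of the separated molecules puts 2.1 kcal/mol on the electronic barrier. The saddle point then carries a 34.7 kcal/mol barrier, in electronic energy, above the two partners' complex. The same saddle point also has a 37.4 kcal/mol barrier, in free energy, above the complex of both partners. The potential was fitted to ωB97M-V in def2-TZVPD.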